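`O=[C:3]([N:7]=[N+:8]=[N-:4])[CH2:2]COc1ccccc1>>[N:4]#[N:8].O=[C:3]=[N:7][CH2:2]COc1ccccc1`

`CN(C)C(=O)C[CH2:2][C:3](=O)[N:7]=[N+:8]=[N-:4]>>CN(C)C(=O)C[CH2:2][N:7]=[C:3]=O.[N:8]#[N:4]`

Taken from left to right as drawn, the one reaction is a Curtius rearrangement and so is the other.

Both reactions share one working end. On the left-hand side stands a single molecule, an acyl azide: the carbonyl carbon C3 carries the azide chain N7, N8, N4 and is bonded to the methylene carbon C2. On the right-hand side stand two molecules: an isocyanate, in which N7 is bonded to both C2 and C3, and a nitrogen molecule made of N8 and N4. The new bond on the right-hand side is C2-N7. C2-C3 breaks, and so does N7-N8. C3-N7 rises to a double bond, and N8-N4 rises to a triple bond.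

The one change between the reactions is the group at the far end of the chain: the phenoxy member has a phenoxy group where the dimethylcarbamoyl member has a dimethylcarbamoyl group. The phenoxy member's group is attached through its oxygen to the unlabelled methylene carbon next to C2, and the dimethylcarbamoyl member's group through its carbonyl carbon to the same position. The group is bonded to none of the labelled atoms on either side; one carbon stands between it and C2.

Only the medium changes; the reaction energies stay electronic and at B3LYP-D3(BJ)/def2-SVP; a difference of 1.0 kcal/mol or less is too close to call; above that, the lower reaction energy is the more negative or less positive one; the structures of reactants and products were optimised once, in the gas phase, and both media use them; for both members the reaction energy is taken between the separate, relaxed molecules of the two sides, right-hand side less left-hand side.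

Taken in the gas phase, the reaction energy is -45.3 kcal/mol in the phenoxy member's case and -42.4 kcal/mol in the dimethylcarbamoyl member's; the two differ by 2.9 kcal/mol, with the phenoxy member the lower.

For the reaction energy in a conductor-like polarizable continuum model of acetonitrile the calculation returns -44.3 kcal/mol for the phenoxy member and -42.2 kcal/mol for the dimethylcarbamoyl member; the two differ by 2.1 kcal/mol, with the phenoxy member the lower.

Run the dimethylcarbamoyl member's reaction forwards and the phenoxy member's backwards, on paper: the energy of that exchange is the dimethylcarbamoyl member's reaction energy less the phenoxy member's.

On going from the gas phase to the conductor-like model of acetonitrile the reaction energy of the phenoxy member shifts by +1.0 kcal/mol, the one of the dimethylcarbamoyl member by +0.2 kcal/mol; with its sign, the difference is +2.9 kcal/mol before and +2.1 kcal/mol after the change, 0.8 kcal/mol apart.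

Within the class (297 counted pairs from 203 reactions), a reaction energy shifts by 0.6 kcal/mol in the median, a difference by 0.4 kcal/mol (sizes only); eight in ten differences change by 0.9 kcal/mol at most; ranking is possible in the gas phase for 148 pairs: in the conductor-like model of acetonitrile the ranking comes out the same in 124, opposite in none, too close to call in 24; this pair is part of that count.

For a pair of the class that was not counted, take the difference as it stands in the gas phase and use that value in the conductor-like model of acetonitrile: eight pairs out of ten stay within 0.9 kcal/mol; the lower member stays the lower in 124 of 148 pairs that can be ranked; one reaction energy alone shifts by 0.6 kcal/mol in the median, more than the 0.4 kcal/mol of a difference but short of double; whether the continuum model is right in itself, these counts do not say.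

This pair: a change of 0.8 kcal/mol in the difference, within the 0.9 kcal/mol that covers eight pairs in ten; the phenoxy member stays the lower member, in the gas phase and in the conductor-like model of acetonitrile.

How often such an estimate holds was counted on some computed cases of the class; for further cases it may hold less often.

With the geometries unchanged, a better level, ωB97M-V/def2-TZVP, gives gas-phase reaction energies of -54.4 kcal/mol for the phenoxy member and -51.5 kcal/mol for the dimethylcarbamoyl member.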